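How high is the barrier of this step, given that one saddle point can be quoted as several different numbers?

Look at the drawing before any number: `Clc1cccc([C:9]2=[C:10](Cl)[C:1](=[O:6])[C:2](=[O:4])[O:3]2)c1>>[O+:4]#[C-:2].Clc1cccc([C:9](=[O:3])[C:10](Cl)=[C:1]=[O:6])c1`. C9 carries a chlorinated phenyl ring and C10 carries a chlorine. C1 bears the carbonyl oxygen O6, and its neighbour C2 bears the carbonyl oxygen O4 and is joined to the ring oxygen O3. The step drawn here, read from left to right, is a loss of carbon monoxide from a furan-2,3-dione to an alpha-oxoketene. Two bonds break, O3-C2 and C2-C1, and C2 leaves with O4.

The forecaster reasoned that both bonds to C2 would be weak single bonds and that their electrons would flow smoothly into the ketone at C9 and the ketene at C1. It expected both bonds to stretch at once, and it thought that this should cost energy. The forecaster thought that carbon monoxide would be an exceptionally stable departing molecule. It reasoned that relief from dicarbonyl repulsion would partly offset the two lost bonds. It expected the reactive ketene product to leave the step uphill in electronic energy.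

Now we need a convention for the numbers. Throughout, the level is ωB97M-V/def2-TZVP//B3LYP-D3(BJ)/def2-SVP in the gas phase and the energies are given in electronic energy, unless something else is named; a barrier is counted from the reactant at its lowest located minimum. The climb to the saddle point comes out as a barrier of 32.6 kcal/mol in electronic energy above the reactant at its lowest located minimum at ωB97M-V/def2-TZVP//B3LYP-D3(BJ)/def2-SVP in the gas phase. The blind forecast of 31.0 kcal/mol for the barrier in electronic energy above the reactant at its lowest located minimum at ωB97M-V/def2-TZVP//B3LYP-D3(BJ)/def2-SVP in the gas phase lies 1.6 kcal/mol under the calculated value and counts as a hit.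

Let us go through the kinds of energy. Including the zero point, the calculation has a barrier of 29.6 kcal/mol in electronic energy with zero-point energy above the reactant at its lowest located minimum at ωB97M-V/def2-TZVP//B3LYP-D3(BJ)/def2-SVP in the gas phase. Enthalpy comes next, with a barrier of 30.4 kcal/mol in enthalpy above the reactant at its lowest located minimum at ωB97M-V/def2-TZVP//B3LYP-D3(BJ)/def2-SVP in the gas phase. The free energy of activation is the difference in free energy between the saddle point and the reactant, the quantity that governs the rate. The harmonic treatment gives a barrier of 28.4 kcal/mol in free energy (harmonic, 1 atm) above the reactant at its lowest located minimum at ωB97M-V/def2-TZVP//B3LYP-D3(BJ)/def2-SVP in the gas phase. Treating the low modes differently yields a barrier of 28.8 kcal/mol in free energy (low modes after Grimme, 1 atm) above the reactant at its lowest located minimum at ωB97M-V/def2-TZVP//B3LYP-D3(BJ)/def2-SVP in the gas phase. Changing the standard state brings a barrier of 28.8 kcal/mol in free energy (low modes after Grimme, 1 M) above the reactant at its lowest located minimum at ωB97M-V/def2-TZVP//B3LYP-D3(BJ)/def2-SVP in the gas phase.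

Next comes the level of theory. Keeping the structures of the saddle point and of the minima on both sides as B3LYP-D3(BJ)/def2-SVP gave them, the barrier in electronic energy above the reactant at its lowest located minimum in the gas phase is 34.9 kcal/mol at B3LYP-D3(BJ)/def2-SVP, 32.7 kcal/mol at M06-2X/6-311+G(d,p), 42.0 kcal/mol at PBE0-D3(BJ)/def2-SVP, 35.3 kcal/mol at ωB97X-D/def2-TZVP and 32.6 kcal/mol at ωB97M-V/def2-TZVP.

The continuum media come last. Going from the gas phase to the SMD (solvation model based on density) continuum model of toluene at B3LYP-D3(BJ)/def2-SVP, in electronic energy, raises the barrier, counted from the reactant at its lowest located minimum, by 2.6 kcal/mol. Likewise, going from the gas phase to the SMD (solvation model based on density) continuum model of acetonitrile at B3LYP-D3(BJ)/def2-SVP, in electronic energy, raises the barrier, counted from the reactant at its lowest located minimum, by 4.0 kcal/mol.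

Where does the step lead? The path has a reaction energy of 18.0 kcal/mol in electronic energy between the minima at the two ends of the path at ωB97M-V/def2-TZVP//B3LYP-D3(BJ)/def2-SVP in the gas phase. The blind forecast of 4.0 kcal/mol for the reaction energy in electronic energy between the separate, relaxed molecules of the two sides at ωB97M-V/def2-TZVP//B3LYP-D3(BJ)/def2-SVP in the gas phase lies 16.0 kcal/mol under the calculated value.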